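`CC/[CH:2]=[N+:6](/C)[CH2-:8].CO/[CH:3]=[CH:1]/C>>CC[C@@H:2]1[N:6](C)[CH2:8][C@H:1](C)[C@H:3]1OC`

`C/[N+:6]([CH2-:8])=[CH:2]/[C:5](C)=O.CO/[CH:3]=[CH:1]/C>>CO[C@H:3]1[C@H:2]([C:5](C)=O)[N:6](C)[CH2:8][C@@H:1]1C`

One class holds both reactions shown: taken from left to right as drawn, either one is a 1,3-dipolar cycloaddition of an azomethine ylide to an alkene.

Both reactions use the same alkene on the left-hand side, with a methoxy group on C3 and a methyl group on C1. Its partner in each is an azomethine ylide built around N6: this nitrogen carries a methyl group and a formal plus charge, C8 is a methylene end with a formal minus charge, and C2 is double-bonded to N6. The right-hand side of each reaction is one neutral molecule, a saturated ring of five atoms running N6, C2, C3, C1, C8. Two bonds form in the ethyl member and in the acetyl member alike: C2-C3 and C8-C1. As drawn, C3-C1 drops to a single bond and C2-N6 drops to a single bond, and the formal charges on N6 and C8 are gone. The one group that changes sits on C2, an atom whose bonds change, on both sides of the reaction. The ethyl member has an ethyl group there; the acetyl member has an acetyl group, joined through its carbonyl carbon C5. On the right-hand side, this group stands on the ring carbon between N6 and C3.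

The reaction energies compared are electronic ones, for the gas phase; reactants and products keep the structures optimised at B3LYP-D3(BJ)/def2-SVP, at whichever level their energy is computed; right-hand side less left-hand side, taken between the separate, relaxed molecules of the two sides: that is either member's reaction energy; a difference of 1.0 kcal/mol or less is too close to call; above that, the lower reaction energy is the more negative or less positive one. At B3LYP-D3(BJ)/def2-SVP the ethyl member shows a reaction energy of -64.2 kcal/mol, the acetyl member one of -48.1 kcal/mol; the difference comes to 16.1 kcal/mol, and the lower value belongs to the ethyl member. The ethyl member has a reaction energy of -56.6 kcal/mol at B3LYP-D3(BJ)/def2-TZVP, the acetyl member one of -41.2 kcal/mol; the two differ by 15.4 kcal/mol, with the ethyl member the lower. Subtracting the ethyl member's reaction energy from the acetyl member's gives the energy of a formal exchange: the acetyl member's reaction forwards, the ethyl member's backwards. Putting B3LYP-D3(BJ)/def2-TZVP in place of B3LYP-D3(BJ)/def2-SVP shifts the ethyl member's reaction energy by +7.6 kcal/mol and the acetyl member's by +6.9 kcal/mol; the difference between the two changes by 0.7 kcal/mol, from +16.1 kcal/mol to +15.4 kcal/mol. The count for this class covers 603 pairs built from 487 reactions: signs aside, the median is 6.9 kcal/mol for a reaction energy's shift and 0.5 kcal/mol for a difference's change, and 1.1 kcal/mol bounds the change in eight pairs out of ten; a lower member can be named at B3LYP-D3(BJ)/def2-SVP in 488 pairs: at B3LYP-D3(BJ)/def2-TZVP the same member is lower in 441, the other in none, and the call is too close in 47; this pair is one of the pairs counted for the class. Looking ahead to the next pair of this class, take the difference at B3LYP-D3(BJ)/def2-TZVP to be its value at B3LYP-D3(BJ)/def2-SVP: within 1.1 kcal/mol of that value eight times out of ten; the lower member stays the lower in 441 of 488 pairs that can be ranked; single reaction energies are shifted at least twice as much, 6.9 kcal/mol against 0.5 kcal/mol in the median; what is measured is the change of level, not the error of either level. For this pair the rule is off by 0.7 kcal/mol, a miss within the 1.1 kcal/mol that covers eight pairs in ten; and the ethyl member keeps the lower reaction energy from B3LYP-D3(BJ)/def2-SVP to B3LYP-D3(BJ)/def2-TZVP.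

How often such an estimate holds was counted on some computed cases of the class; for further cases it may hold less often.

With the geometries unchanged, a better level, ωB97M-V/def2-TZVP, gives reaction energies of -69.8 kcal/mol for the ethyl member and -55.0 kcal/mol for the acetyl member.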